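Take the groups on the reacting atoms in `N#Cc1cccc([N:2]=[N+:9]=[N-:8])c1.N#CC[CH:3]=[CH2:6]>>N#CC[C@@H:3]1[N:2](c2cccc(C#N)c2)[N:9]=[N:8][CH2:6]1`. N2 carries a benzene ring with a cyano group in the meta position, while N8 is the end of the azide and carries no substituent. C3 of the alkene bears a methylene group that ends in a cyano group, and C6 is a bare methylene end. Two bonds form, N2-C3 and N8-C6, and the product holds a ring of five atoms. C3-C6 drops to a single bond, and so does N2-N9.

The step drawn here, read from left to right, is a 1,3-dipolar cycloaddition of an azide to an alkene.

How high is the barrier of this step, and what exactly does that height measure? A convention comes before any value: the level is ωB97M-V/def2-TZVP//B3LYP-D3(BJ)/def2-SVP in the gas phase, the energies are given in electronic energy and a barrier is counted from the separated molecules, unless something else is named. The calculation assigns the step an 18.0 kcal/mol barrier at ωB97M-V/def2-TZVP//B3LYP-D3(BJ)/def2-SVP in the gas phase, in electronic energy, above the separated molecules.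

What does zero-point energy do to that value? With it included, the step has a 19.1 kcal/mol barrier at ωB97M-V/def2-TZVP//B3LYP-D3(BJ)/def2-SVP in the gas phase, in electronic energy with zero-point energy, above the separated molecules.

Enthalpy is the next kind of energy. The barrier, counted from the separated molecules, moves by 0.5 kcal/mol when enthalpy takes the place of electronic energy at B3LYP-D3(BJ)/def2-SVP in the gas phase: the two values count as about the same.

The free energy of activation is the difference in Gibbs free energy between the transition state and the starting state, and it is the quantity that enters the rate constant of transition state theory. Here the step has a 31.9 kcal/mol barrier at ωB97M-V/def2-TZVP//B3LYP-D3(BJ)/def2-SVP in the gas phase, in free energy (harmonic, 1 atm), above the separated molecules.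

How are the low modes treated? Grimme's treatment gives a 33.0 kcal/mol barrier at ωB97M-V/def2-TZVP//B3LYP-D3(BJ)/def2-SVP in the gas phase, in free energy (low modes after Grimme, 1 atm), above the separated molecules.

The standard state remains open. A change of standard state gives a 31.1 kcal/mol barrier at ωB97M-V/def2-TZVP//B3LYP-D3(BJ)/def2-SVP in the gas phase, in free energy (low modes after Grimme, 1 M), above the separated molecules.

From where is the climb counted? Up to now the zero has been the separated molecules. The two partners also form a complex, and that complex offers a second zero. The same saddle point then stands at a 23.8 kcal/mol barrier at ωB97M-V/def2-TZVP//B3LYP-D3(BJ)/def2-SVP in the gas phase, in electronic energy, above the complex of the two partners.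

How far apart do the two zeros lie? Counted from the complex of the two partners the barrier in electronic energy at B3LYP-D3(BJ)/def2-SVP in the gas phase is 7.3 kcal/mol higher than counted from the separated molecules. Keep basis-set superposition in mind: with a double-zeta basis, partners that sit close use each other's basis functions, so the complex and the saddle point both come out a few kcal/mol too low relative to the separated molecules.

Where does the step lead? It ends at the ring of the product. The step has a reaction energy of -24.3 kcal/mol at ωB97M-V/def2-TZVP//B3LYP-D3(BJ)/def2-SVP in the gas phase, in electronic energy, between the minima at the two ends of the path. The geometry level returns a reaction energy of -20.7 kcal/mol at B3LYP-D3(BJ)/def2-SVP in the gas phase, in electronic energy, between the minima at the two ends of the path.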